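`C[N:1]=[N+:3]=[N-:9].C/[CH:6]=[CH:4]/C>>C[N:1]1[N:3]=[N:9][C@@H:4](C)[C@@H:6]1C`

`C[N:1]=[N+:3]=[N-:9].CS(=O)(=O)/[CH:4]=[CH:6]/C>>CS(=O)(=O)[C@@H:4]1[N:9]=[N:3][N:1](C)[C@H:6]1C`

The two reactions shown share their class: either one, taken from left to right as drawn, is a 1,3-dipolar cycloaddition of an azide to an alkene.

The methyl member and the methylsulfonyl member have the same azide on the left-hand side, `C[N:1]=[N+:3]=[N-:9]`: a chain of three nitrogen atoms, N1, N3 and N9, with a methyl group on N1. Beside it stands an alkene with the double bond C6-C4, `C/[CH:6]=[CH:4]/C` in the methyl member and `CS(=O)(=O)/[CH:4]=[CH:6]/C` in the methylsulfonyl member; C6 bears a methyl group in each. The right-hand side of each reaction is one molecule, `C[N:1]1[N:3]=[N:9][C@@H:4](C)[C@@H:6]1C` in the methyl member and `CS(=O)(=O)[C@@H:4]1[N:9]=[N:3][N:1](C)[C@H:6]1C` in the methylsulfonyl member, and its ring has five atoms: N1, N3, N9, C4 and C6. Two bonds form, N1-C6 and N9-C4, and these are the bonds that the right-hand side has and the left-hand side has not. C6-C4 drops to a single bond, and N1-N3 drops to a single bond as well. No bond between two atoms is gone on the right-hand side. The one group changed is the substituent on C4: a methyl group in the methyl member, a methylsulfonyl group, attached through its sulfur atom, in the methylsulfonyl member. It sits directly on an atom whose bonds change: on the alkene carbon C4 on the left-hand side, and on the ring carbon C4, bonded to N9 and C6, on the right-hand side.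

Reactants and products keep their gas-phase structures, and the solvent model is applied to these in a single-point calculation; only the medium changes; the reaction energies stay electronic and at B3LYP-D3(BJ)/def2-SVP; for both members the reaction energy is taken between the separate, relaxed molecules of the two sides, right-hand side less left-hand side; two reaction energies within 1.0 kcal/mol of each other are too close to call; otherwise the more negative one is named as the lower.

The methyl member's reaction energy in the gas phase amounts to -29.6 kcal/mol, the methylsulfonyl member's to -32.7 kcal/mol: the methylsulfonyl member is lower in reaction energy by 3.1 kcal/mol.

The reaction energies in a conductor-like polarizable continuum model of toluene are -30.5 kcal/mol (the methyl member) and -32.2 kcal/mol (the methylsulfonyl member): the methylsulfonyl member is lower in reaction energy by 1.7 kcal/mol.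

The difference, the methylsulfonyl member's reaction energy less the methyl member's, is itself a reaction energy: that of a formal exchange, the methylsulfonyl member's reaction run forwards and the methyl member's run backwards.

The shifts from the gas phase to the conductor-like model of toluene are -0.9 kcal/mol (the methyl member) and +0.5 kcal/mol (the methylsulfonyl member); the difference reads -3.1 kcal/mol in the gas phase and -1.7 kcal/mol in the conductor-like model of toluene and so changes by 1.4 kcal/mol.

In this class, where 837 pairs of 758 reactions are counted, the median shift of a reaction energy is 0.5 kcal/mol in size, the median change of a difference 0.3 kcal/mol; eight in ten differences change by 0.7 kcal/mol or less; a lower member can be named in the gas phase in 574 pairs: in the conductor-like model of toluene the same member is lower in 541, the other in none, and the call is too close in 33; this pair was itself counted for the class.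

If a pair is a new one of this class, the difference in the conductor-like model of toluene can be put equal to the one in the gas phase, a rule that is off by 0.7 kcal/mol or less eight times out of ten; of the 574 ranked pairs the ranking survives in 541; single reaction energies are shifted more, but less than twice as much: 0.5 kcal/mol against 0.3 kcal/mol in the median; the 0.7 kcal/mol reflects how the differences scatter, not how accurate the continuum model is.

Carried over unchanged, this pair's difference would be off by 1.4 kcal/mol, outside the 0.7 kcal/mol allowed; the methylsulfonyl member stays the lower member, in the gas phase and in the conductor-like model of toluene.

How often such an estimate holds was counted on some computed cases of the class; for further cases it may hold less often.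

On the same geometries the more reliable ωB97M-V/def2-TZVP gives gas-phase reaction energies of -33.2 kcal/mol for the methyl member and -32.6 kcal/mol for the methylsulfonyl member. By those values the two reaction energies are too close to rank. In toluene, by the same solvent shifts as above, they become -34.1 kcal/mol for the methyl member and -32.1 kcal/mol for the methylsulfonyl member, so there the methyl member has the lower reaction energy, the reverse of the order found above.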